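`O=[S@:2]1[CH2:1][C:8](c2ccccc2Cl)=[CH:4][CH2:6][O:7]1`

The bonds of this step change within a ring of six atoms, S2, C1, C8, C4, C6 and O7, the ring drawn on the left of the reaction: `O=[S@:2]1[CH2:1][C:8](c2ccccc2Cl)=[CH:4][CH2:6][O:7]1>>O=[S:2]=[O:7].Clc1ccccc1[C:8](=[CH2:1])[CH:4]=[CH2:6]`. As drawn, from left to right, this step is a retro-hetero-Diels-Alder loss of sulfur dioxide from a sultine to a diene.

Set the two sides against each other. C1-S2 breaks and C6-O7 breaks, and the ring opens at two places. C1-C8 rises to a double bond, C4-C6 rises to a double bond, C8-C4 drops to a single bond, and O7-S2 rises to a double bond. The benzene ring with its chlorine stays on C8 on both sides.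

How high is the barrier to all this? One saddle point can carry several figures, each of them correct. Which kind of energy is being quoted, and from which starting point is it counted?

To fix the terms, energies are given in electronic energy at ωB97M-V/def2-TZVP//B3LYP-D3(BJ)/def2-SVP in the gas phase, unless something else is named, and a barrier is counted from the reactant at its lowest located minimum. The transition state computed for this step is the exo one; the endo one lies lower in energy. The saddle point of this step stands at a 26.6 kcal/mol barrier in electronic energy above the reactant at its lowest located minimum at ωB97M-V/def2-TZVP//B3LYP-D3(BJ)/def2-SVP in the gas phase.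

What becomes of that figure when the zero-point energy enters? The step then has a 24.7 kcal/mol barrier in electronic energy with zero-point energy above the reactant at its lowest located minimum at ωB97M-V/def2-TZVP//B3LYP-D3(BJ)/def2-SVP in the gas phase. Going from electronic energy to electronic energy with zero-point energy at B3LYP-D3(BJ)/def2-SVP in the gas phase lowers the barrier, counted from the reactant at its lowest located minimum, by 1.9 kcal/mol.

And the enthalpy? The enthalpy of activation is the difference in enthalpy between the saddle point and the reactant. For this step the calculation arrives at a 24.9 kcal/mol barrier in enthalpy above the reactant at its lowest located minimum at ωB97M-V/def2-TZVP//B3LYP-D3(BJ)/def2-SVP in the gas phase. Going from electronic energy to enthalpy at B3LYP-D3(BJ)/def2-SVP in the gas phase lowers the barrier, counted from the reactant at its lowest located minimum, by 1.7 kcal/mol.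

Free energy is the next kind to place. Its harmonic form gives a 24.7 kcal/mol barrier in free energy (harmonic, 1 atm) above the reactant at its lowest located minimum at ωB97M-V/def2-TZVP//B3LYP-D3(BJ)/def2-SVP in the gas phase. Going from electronic energy to free energy (harmonic, 1 atm) at B3LYP-D3(BJ)/def2-SVP in the gas phase lowers the barrier, counted from the reactant at its lowest located minimum, by 1.9 kcal/mol. Another treatment of the low modes brings a 24.6 kcal/mol barrier in free energy (low modes after Grimme, 1 atm) above the reactant at its lowest located minimum at ωB97M-V/def2-TZVP//B3LYP-D3(BJ)/def2-SVP in the gas phase.

The standard state is the last thing to vary. The harmonic treatment now has a 24.7 kcal/mol barrier in free energy (harmonic, 1 M) above the reactant at its lowest located minimum at ωB97M-V/def2-TZVP//B3LYP-D3(BJ)/def2-SVP in the gas phase, and the other treatment has a 24.6 kcal/mol barrier in free energy (low modes after Grimme, 1 M) above the reactant at its lowest located minimum at ωB97M-V/def2-TZVP//B3LYP-D3(BJ)/def2-SVP in the gas phase.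

From where is the count made? One molecule enters the step, so no complex of two partners comes into it. The path does have a minimum at its reactant end, a starting point of its own. Counted from there, the saddle point stands at a 24.7 kcal/mol barrier in electronic energy above the minimum at the reactant end of the path at ωB97M-V/def2-TZVP//B3LYP-D3(BJ)/def2-SVP in the gas phase.

Where does the step lead? The path shows a 5.7 kcal/mol reaction energy in electronic energy between the minima at the two ends of the path at ωB97M-V/def2-TZVP//B3LYP-D3(BJ)/def2-SVP in the gas phase. It also shows an 8.3 kcal/mol reaction energy in electronic energy between the minima at the two ends of the path at B3LYP-D3(BJ)/def2-SVP in the gas phase.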